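`[CH2:5]=[CH:1][CH:3]=[CH2:2].C[CH:9]=[S:7]`

Start with what you can read off the drawing. One partner is an open chain of four carbons with two double bonds, and it carries no substituent at all. The other is a thiocarbonyl compound: C9 bears a methyl group and a hydrogen and is double-bonded to S7. So one reacting atom, C9, has a group on it, while C5, C2 and S7 have none. Here is the step as drawn: `[CH2:5]=[CH:1][CH:3]=[CH2:2].C[CH:9]=[S:7]>>C[C@H:9]1[CH2:5][CH:1]=[CH:3][CH2:2][S:7]1`. The step drawn here, read from left to right, is a hetero-Diels-Alder reaction of a diene with a thiocarbonyl compound.

Which bonds have to change? C5-C9 forms and C2-S7 forms, and these two new bonds close a ring of six atoms: S7, C9, C5, C1, C3, C2. C9-S7 drops to a single bond, C5-C1 and C3-C2 drop to single bonds, and C1-C3 rises to a double bond. The transition state on this path is endo.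

What should you expect from the structures alone? The forecaster reasoned that the carbon-sulfur pi bond was weak and that its empty pi-star orbital lay low. It expected the filled pi system of the diene to mix with that orbital easily. The new bonds should then begin to form with little distortion of either piece. And the energy of the whole step? The forecaster argued that a weak carbon-sulfur pi bond and one carbon-carbon pi bond would be traded for two sigma bonds. It expected that exchange to be strongly favourable because the carbon-sulfur pi bond would contribute so little.

Before you see a number, fix the convention: energies are given in electronic energy at ωB97M-V/def2-TZVP//B3LYP-D3(BJ)/def2-SVP in the gas phase, unless something else is named, and a barrier is counted from the separated molecules. How high is the saddle point, then? The calculation arrives at a barrier of 10.9 kcal/mol in electronic energy above the separated molecules at ωB97M-V/def2-TZVP//B3LYP-D3(BJ)/def2-SVP in the gas phase. The blind forecast of 12.0 kcal/mol for the barrier in electronic energy above the separated molecules at ωB97M-V/def2-TZVP//B3LYP-D3(BJ)/def2-SVP in the gas phase was 1.1 kcal/mol too high, which counts as a hit.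

Now walk through the kinds of energy, starting from that bare electronic value. Take in zero-point energy and the step has a barrier of 13.0 kcal/mol in electronic energy with zero-point energy above the separated molecules at ωB97M-V/def2-TZVP//B3LYP-D3(BJ)/def2-SVP in the gas phase. The enthalpy of activation is the heat content of the saddle point minus that of the separated molecules, with zero-point and thermal motion counted in. In those terms you get a barrier of 12.1 kcal/mol in enthalpy above the separated molecules at ωB97M-V/def2-TZVP//B3LYP-D3(BJ)/def2-SVP in the gas phase. Move to free energy and you meet a barrier of 25.0 kcal/mol in free energy (harmonic, 1 atm) above the separated molecules at ωB97M-V/def2-TZVP//B3LYP-D3(BJ)/def2-SVP in the gas phase. What about the low modes? Their treatment brings you to a barrier of 25.3 kcal/mol in free energy (low modes after Grimme, 1 atm) above the separated molecules at ωB97M-V/def2-TZVP//B3LYP-D3(BJ)/def2-SVP in the gas phase. And the standard state? Here you find a barrier of 23.1 kcal/mol in free energy (harmonic, 1 M) above the separated molecules at ωB97M-V/def2-TZVP//B3LYP-D3(BJ)/def2-SVP in the gas phase. With the low modes treated the same way, the step has a barrier of 23.4 kcal/mol in free energy (low modes after Grimme, 1 M) above the separated molecules at ωB97M-V/def2-TZVP//B3LYP-D3(BJ)/def2-SVP in the gas phase.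

Where does the step lead? The path ends on a reaction energy of -35.9 kcal/mol in electronic energy between the minima at the two ends of the path at B3LYP-D3(BJ)/def2-SVP in the gas phase. The step shows a reaction energy of -39.1 kcal/mol in electronic energy between the minima at the two ends of the path at ωB97M-V/def2-TZVP//B3LYP-D3(BJ)/def2-SVP in the gas phase. The calculation finds a reaction energy of -43.3 kcal/mol in electronic energy between the separate, relaxed molecules of the two sides at ωB97M-V/def2-TZVP//B3LYP-D3(BJ)/def2-SVP in the gas phase. The blind forecast of -36.0 kcal/mol for the reaction energy in electronic energy between the separate, relaxed molecules of the two sides at ωB97M-V/def2-TZVP//B3LYP-D3(BJ)/def2-SVP in the gas phase was 7.3 kcal/mol too high.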